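On seeing `C[C@@:4](N)(C[CH:1]=[O:6])[CH:3]=O` beside `C[C@@:4]1(N)C[C@H:1]1[O:6][CH:3]=O`, the forecaster thought of an acyl-like group sliding from carbon to oxygen. The drawn structures give the bookkeeping. C3 is the formyl carbon on the quaternary carbon C4, which also bears a methyl group and an amino group. C1 is the carbon of the other aldehyde, joined to C4 through a methylene group, and O6 is its oxygen. In the product C4-C3 is broken, C3-O6 is a new bond that makes a formate ester, and C4-C1 is a new bond that closes a three-membered carbon ring. C1-O6 drops to a single bond.

The forecaster reasoned that O6 would take on alkoxide-like character and attack C3. It pictured partial carbanion or radical character developing on C4, and it thought that the amino lone pair and the methyl group would stabilise that centre, which is right for a radical but wrong for a carbanion, where the adjacent lone pair is destabilising. The forecaster argued that the barrier should be large, because no acid or base assists and because a three-membered ring would have to form while an acyl-carbon bond is being cut within a constrained bridge. For the geometry, the forecaster expected the new carbon-oxygen bond to be well along and the breaking carbon-carbon bond to be considerably stretched. It judged that making and breaking would both be roughly midway, so the saddle point should sit centrally between the two ends.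

The optimised saddle point is a ring of four reacting atoms, C4, C3, O6 and C1, and it carries a single imaginary frequency of 720i cm-1. The geometry can be taken bond by bond, starting with the bond that is cut. In the calculation this bond goes from a C4-C3 distance of 1.54 Å at the reactant end of the path to a C4-C3 distance of 2.13 Å at the transition state. On this length, the forecast of 2.10 Å for C4-C3 is 0.03 Å shorter than the calculated value and counts as a hit. The migrating carbon's new contact comes next: the computed structure has a C3-O6 distance of 1.79 Å, against a C3-O6 distance of 1.35 Å at the product end of the path. The blind forecast of 1.90 Å for C3-O6 at the transition state is 0.11 Å longer than the calculated value and counts as a hit. The ring-closing contact completes the set, with a C4-C1 distance of 1.90 Å and a C4-C1 distance of 1.51 Å at the product end of the path.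

Lengths alone do not say how much bonding has been exchanged, and for that a definition is needed: the bond orders are of Wiberg's kind, in the IAO basis and the charges are IAO charges, at B3LYP-D3(BJ)/def2-SVP. The saddle point has a C4-C3 bond order of 0.38 at the transition state and a C3-O6 bond order of 0.43. It also has a C4-C1 bond order of 0.36 and a C1-O6 bond order of 1.25. Expressed as progress, C4-C3 has covered 60% of the way to its product bond order, whereas C3-O6 has covered 38% of the way to its product bond order. For the ring closure, C4-C1 has covered 38% of the way to its product bond order. Over the set, the three forming and breaking bonds have made 45% of their change in bond order on average. As to where the saddle point lies between the two minima, the blind forecast that the transition state would be central holds: the transition state is central. Along the path itself, along the path the bonds change in one stage, and along the path C4-C1 and C3-O6 change together. The charge on the oxygen goes from -0.36 e on O6 at the reactant end of the path to -0.47 e on O6 at the transition state.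

What remains is the height of the saddle point, and here a convention has to be fixed: the level is ωB97M-V/def2-TZVP//B3LYP-D3(BJ)/def2-SVP in the gas phase and the energies are given in electronic energy, unless something else is named; a barrier is counted from the minimum at the reactant end of the path. The two minima are separated by a 6.1 kcal/mol reaction energy in electronic energy between the minima at the two ends of the path at ωB97M-V/def2-TZVP//B3LYP-D3(BJ)/def2-SVP in the gas phase. For the climb to the four-membered saddle point the calculation returns a barrier of 72.7 kcal/mol in electronic energy above the minimum at the reactant end of the path at ωB97M-V/def2-TZVP//B3LYP-D3(BJ)/def2-SVP in the gas phase. Concerning that energy, the blind forecast of 55.0 kcal/mol for the barrier in electronic energy above the minimum at the reactant end of the path at ωB97M-V/def2-TZVP//B3LYP-D3(BJ)/def2-SVP in the gas phase lies 17.7 kcal/mol under the calculated value.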